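`CC(C)(C)[C:4]#[N+:7][N-:1][C:8](C)=[O:2]`

Trust nothing but the drawing, and begin there. A tert-butyl group sits on C4, and C4 is tied by a triple bond to N7, which carries the positive formal charge. N7 is bonded to N1, which carries the negative formal charge. N1 holds the acetyl group: C8 bears a methyl group and a double bond to O2. C4 and O2 stand at the two ends of a chain that runs through N7, N1 and C8. The reaction as drawn is `CC(C)(C)[C:4]#[N+:7][N-:1][C:8](C)=[O:2]>>CC(C)(C)[c:4]1[o:2][c:8](C)[n:1][n:7]1`. The step drawn here, read from left to right, is a ring closure of an N-acyl nitrile imine to a 1,3,4-oxadiazole.

Both sides hold the same atoms, and the right side holds a five-membered ring. C4-O2 is the new bond that closes it. Reading the two drawings side by side, N1-C8 rises to a double bond, C4-N7 drops to a double bond and C8-O2 drops to a single bond. The tert-butyl group stays on C4 and the methyl group stays on C8. N7 and N1 stay bonded to each other.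

The bond to watch is C4-O2. The drawing says nothing on the energy of its making, and only the calculation can speak to that. What follows is electronic energy at B3LYP-D3(BJ)/def2-SVP in the gas phase wherever nothing else is named, with each barrier counted from the minimum at the reactant end of the path. By bond order is meant the Wiberg bond order in the IAO basis. The path has a single stage.

Where on the path does the transition state lie? The transition state comes at 23% of the stretch of the path in which the bonds change. What do C4 and O2 have between them at that spot? 23% into the stretch of the path in which the bonds change, the electronic energy at B3LYP-D3(BJ)/def2-SVP in the gas phase stands at 4.9 kcal/mol above the minimum at the reactant end of the path; C4-O2 is 2.38 Å long (bond order 0.18).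

How high is the climb to that point, counted at each of the two levels? The calculation finds a 4.9 kcal/mol barrier in electronic energy above the minimum at the reactant end of the path at B3LYP-D3(BJ)/def2-SVP in the gas phase, and beside it a 3.4 kcal/mol barrier in electronic energy above the minimum at the reactant end of the path at ωB97M-V/def2-TZVP//B3LYP-D3(BJ)/def2-SVP in the gas phase.

Is the transition state early or late? Judged by how far the bond changes have come, the transition state is early.

At what point of the path does C4-O2 reach the middle of its change? C4-O2 reaches half of its change at 63% of the stretch of the path in which the bonds change.

And what has become of C4-O2 when the stretch closes? 100% into the stretch of the path in which the bonds change, the electronic energy at B3LYP-D3(BJ)/def2-SVP in the gas phase stands at 26.1 kcal/mol below the minimum at the reactant end of the path; C4-O2 is 1.44 Å long (bond order 1.02). At 100% of that stretch the path is not yet at its end: the energy there lies 7.2 kcal/mol above the minimum at the product end of the path. The calculation gives a reaction energy of -33.3 kcal/mol in electronic energy between the minima at the two ends of the path at B3LYP-D3(BJ)/def2-SVP in the gas phase. This step's reaction energy is better taken from ωB97M-V/def2-TZVP, which on the same geometries gives -40.8 kcal/mol.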